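How far have the forming and the breaking bond changed at the transition state of this step, and how high is its barrier?

The step as drawn is `c1n(-c2n[c:9](nc3c2scc3Br)[Cl:2])ncn1.[c:4]1([O-:6])ccccc1>>[Cl-:2].n1[c:9]([O:6][c:4]2ccccc2)nc2c(Br)csc2c1-n1ncnc1`. The change drawn is an attack by an anion at a halogen-bearing aromatic carbon.

The substrate, `n1(cncn1)-c1n[c:9]([Cl:2])nc2c1scc2Br`, holds a six-membered ring with two nitrogens, fused to a five-membered ring with one sulfur. C9 belongs to the six-membered ring, bears Cl2 and is bonded to both ring nitrogens. One of these nitrogens is also bonded to a ring carbon that carries a five-membered ring with three nitrogens. The bromine stands on the ring with the sulfur, and neither the bromine nor the ring with three nitrogens is bonded to C9. The phenoxide, `c1ccc[c:4](c1)[O-:6]`, carries its negative charge on O6, which is bonded to C4 of a benzene ring.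

Two bonds change as drawn: C9-O6 forms and Cl2-C9 breaks. The products are chloride, `[Cl-]`, and `s1cc(Br)c2c1c(n[c:9](n2)[O:6][c:4]1ccccc1)-n1cncn1`, in which O6 bridges C9 and C4.

How long are the two reacting bonds at the saddle point? The saddle point shows lengths of 1.86 Å for C9-O6 and 1.77 Å for Cl2-C9 at the saddle. Beside these stand a Cl2-C9 distance of 1.74 Å in the path's first minimum and a C9-O6 distance of 1.36 Å in the path's last minimum.

What do the bond orders say about the same structure? For these numbers, GFN2-xTB yielded both the charges and the Wiberg bond orders. The calculation shows a bond order of 0.44 for C9-O6 at the saddle point, beside a bond order of 0.93 for Cl2-C9. C4-O6, drawn as a single bond on both sides of the step, shows a bond order of 1.20 for C4-O6.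

Which partner gives electrons to the other? The phenoxide has given up charge at the saddle point, and the substrate has taken up charge at the transition state.

That leaves the energy: how large is the barrier, and where does the step finish? The energies use the setting: gas-phase free energy (low modes treated after Grimme, at 298 K and 1 atm), with barriers counted from the complex of both partners, unless noted. The neural network potential OrbMol v2 gave both energies and geometries. The climb comes out as a 9.7 kcal/mol barrier. The step as a whole has a reaction energy of -22.2 kcal/mol, between the path's two minima, where the products lie together as one complex. The path started from one starting conformer. The potential aims to copy ωB97M-V in def2-TZVPD. The energy of the saddle point was lowered by three tenths of a kcal/mol, to agree with DFT on related steps.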